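Bonds to make in `c1ccc([CH:4]=[N+:3]=[N-:1])cc1.C/[CH:2]=[CH:9]\C=O>>C[C@@H:2]1[N:1]=[N:3][C@@H:4](c2ccccc2)[C@@H:9]1C=O`: C4-C9 and N1-C2. No heavy atom leaves; every one on the left turns up on the right. C4-N3 drops to a single bond. C9-C2 drops to a single bond. N1 and N3 are joined by a double bond as drawn on both sides of the arrow.

The step drawn here, read from left to right, is a 1,3-dipolar cycloaddition of a diazo compound to an alkene.

Reading the left partner, `c1ccc([CH:4]=[N+:3]=[N-:1])cc1`: C4 sits on the phenyl ring, holds one hydrogen and is double-bonded to N3. N3 is drawn with a plus sign and N1, at the end of the chain, with a minus sign. So the chain C4, N3, N1 has three atoms, with C4 and N1 as its two ends.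

Reading the right partner, `C/[CH:2]=[CH:9]\C=O`: C2 carries the methyl group, C9 carries the aldehyde group, and the two are joined by a double bond. So C9 and C2 are the atoms that the chain ends have to reach: C4 goes to C9, N1 goes to C2.

In the drawn product, C2, N1, N3, C4 and C9 make a five-membered ring, with the methyl group on C2, the phenyl ring on C4 and the aldehyde group on C9. Neither N1 nor N3 has a sign there.

In the computed transition state the reacting atoms form a ring of five atoms, and the carbonyl group on C9 is s-trans: its oxygen lies on the side of its bond to C9 away from C9-C2.

The drawing leaves open how high the step climbs and where on the way the saddle point falls. Two conventions: what follows is electronic energy at B3LYP-D3(BJ)/def2-SVP in the gas phase wherever nothing else is named, with each barrier counted from the complex of the two partners. Charges are IAO charges and bond orders are Wiberg bond orders in the IAO basis.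

Look at the distances C4-C9 and N1-C2: the point at 4% of the stretch of the path in which the bonds change has an electronic energy at B3LYP-D3(BJ)/def2-SVP in the gas phase of 7.4 kcal/mol above the complex of the two partners, with 2.71 Å for C4-C9 (bond order 0.04), 2.55 Å for N1-C2 (0.07).

Where does the transition state lie? The transition state lies at 46% of the stretch of the path in which the bonds change.

What do C4-C9 and N1-C2 measure there? The point at 46% of the stretch of the path in which the bonds change has an electronic energy at B3LYP-D3(BJ)/def2-SVP in the gas phase of 17.3 kcal/mol above the complex of the two partners, with 2.27 Å for C4-C9 (bond order 0.31), 2.09 Å for N1-C2 (0.40).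

How high is that saddle point? The climb comes out as a 17.3 kcal/mol barrier at B3LYP-D3(BJ)/def2-SVP in the gas phase, in electronic energy, above the complex of the two partners. Beside it stands a 19.2 kcal/mol barrier at ωB97M-V/def2-TZVP//B3LYP-D3(BJ)/def2-SVP in the gas phase, in electronic energy, above the complex of the two partners.

How far along is the transition state in bond order? The two forming bonds have made 37% of their change in bond order at the transition state, on average: by that measure (under 40% early, over 60% late) it is early; where it lies on the way, in per cent of the stretch, is another measure. The path runs in one stage.

Now C4-C9 and N1-C2 once more: the point at 97% of the stretch of the path in which the bonds change has an electronic energy at B3LYP-D3(BJ)/def2-SVP in the gas phase of 10.7 kcal/mol below the complex of the two partners, with 1.68 Å for C4-C9 (bond order 0.87), 1.57 Å for N1-C2 (0.92).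

The path goes on beyond the point at 97% of that stretch: the energy there is still 6.7 kcal/mol above the minimum at the product end of the path. The step comes out with a -17.4 kcal/mol reaction energy at B3LYP-D3(BJ)/def2-SVP in the gas phase, in electronic energy, between the minima at the two ends of the path. On the same geometries the more reliable ωB97M-V/def2-TZVP gives this step a reaction energy of -27.3 kcal/mol.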